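`Cl[C:4]([CH:1]=[CH2:2])=[CH2:5].O=C[CH:7]=[CH2:8]`

Six atoms make up the ring in which the bonds change: C1, C2, C4 and C5 of the diene, and C7 and C8 of the aldehyde `C=CC=O`. The chloro member shows the whole step: `Cl[C:4]([CH:1]=[CH2:2])=[CH2:5].O=C[CH:7]=[CH2:8]>>O=C[C@H:7]1[CH2:5][C:4](Cl)=[CH:1][CH2:2][CH2:8]1`. C2-C8 forms and C5-C7 forms, and these two new bonds close the ring. C1-C4 rises to a double bond. C2-C1, C4-C5 and C8-C7 each drop to a single bond. The aldehyde group stays on C7 from start to finish.

Only one place changes from member to member: the group on C4. That carbon is one of the six ring atoms, and it is bonded to C5, one end of the diene. C2, the other end, stands two bonds from C4, through C1. As a bench chemist I sort the ten by the atom that joins the group to C4. Carbon does this in the methyl, ethyl, cyclopropyl and trifluoromethyl members, with `[CH2:2]=[CH:1][C:4](=[CH2:5])C` as the plainest diene. Oxygen does it in the methoxy and acetoxy members, with `[CH2:2]=[CH:1][C:4](=[CH2:5])OC` and `[CH2:2]=[CH:1][C:4](=[CH2:5])OC(C)=O`. A halogen sits directly on C4 in the chloro, fluoro and bromo members. Sulfur does it in the methylsulfonyl member, `C=CC(=C)S(C)(=O)=O`.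

So there are two things to ask. How high is the climb for each group? And what else moves along with that climb?

Energies enter here, and unless something else is named, an energy here is an electronic energy at ωB97M-V/def2-TZVP on geometries from B3LYP-D3(BJ)/def2-SVP in the gas phase, and a barrier is counted from the separated molecules. Each member's transition state is the exo one; the endo paths are not compared here. Start with an oxygen group beside a halogen: the barrier in electronic energy above the separated molecules at ωB97M-V/def2-TZVP//B3LYP-D3(BJ)/def2-SVP in the gas phase for the methoxy member, 20.3 kcal/mol, is higher than that for the chloro member, 17.9 kcal/mol. The methyl and ethyl groups come next, and the barrier in electronic energy above the separated molecules at ωB97M-V/def2-TZVP//B3LYP-D3(BJ)/def2-SVP in the gas phase for the methyl member, 18.7 kcal/mol, and that for the ethyl member, 17.8 kcal/mol, are about the same. The cyclopropyl diene comes with a barrier for the cyclopropyl member of 17.7 kcal/mol in electronic energy above the separated molecules at ωB97M-V/def2-TZVP//B3LYP-D3(BJ)/def2-SVP in the gas phase. The calculation gives the bromo diene a barrier for the bromo member of 17.5 kcal/mol in electronic energy above the separated molecules at ωB97M-V/def2-TZVP//B3LYP-D3(BJ)/def2-SVP in the gas phase. For the sulfur group and the acetoxy group, the barrier in electronic energy above the separated molecules at ωB97M-V/def2-TZVP//B3LYP-D3(BJ)/def2-SVP in the gas phase for the methylsulfonyl member, 14.3 kcal/mol, and that for the acetoxy member, 15.0 kcal/mol, are about the same. That leaves the fluoro and trifluoromethyl groups: the barrier in electronic energy above the separated molecules at ωB97M-V/def2-TZVP//B3LYP-D3(BJ)/def2-SVP in the gas phase for the fluoro member, 19.1 kcal/mol, is higher than that for the trifluoromethyl member, 15.8 kcal/mol. All ten together span a range of 6.0 kcal/mol between the lowest and the highest value of the barrier in electronic energy above the separated molecules at ωB97M-V/def2-TZVP//B3LYP-D3(BJ)/def2-SVP in the gas phase in the series.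

Now one distance in the optimised structures, the new bond at the far end of the diene, taken set by set. Three of the carbon groups give C2-C8 measuring 2.06 Å at the transition state of the methyl member, C2-C8 measuring 2.07 Å at the transition state of the ethyl member and C2-C8 measuring 2.07 Å at the transition state of the cyclopropyl member. The fourth gives C2-C8 measuring 2.11 Å at the transition state of the trifluoromethyl member, and the sulfur group gives C2-C8 measuring 2.16 Å at the transition state of the methylsulfonyl member. The oxygen groups have C2-C8 measuring 2.01 Å at the transition state of the methoxy member and C2-C8 measuring 2.06 Å at the transition state of the acetoxy member. The halogens have C2-C8 measuring 2.08 Å at the transition state of the chloro member, C2-C8 measuring 2.05 Å at the transition state of the fluoro member and C2-C8 measuring 2.09 Å at the transition state of the bromo member. Does the C2-C8 distance go along with the barrier here?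

Among the ten members, in every pair that differs in both, the lower barrier in electronic energy above the separated molecules at ωB97M-V/def2-TZVP//B3LYP-D3(BJ)/def2-SVP in the gas phase goes with the longer C2-C8 distance at the transition state; in twelve further pairs the barrier differs though that distance does not.

Next come the bond orders, and the bond orders are of Wiberg's kind, in the IAO basis, at B3LYP-D3(BJ)/def2-SVP. Which of the two new bonds has come further? At the transition state of the methoxy member, C5-C7 is less advanced than C2-C8. In figures, C2-C8 stands at 49% of its change in bond order at the transition state of the methoxy member, and C5-C7 stands at 25% of its change in bond order. For the sulfur group, C2-C8 stands at 38% of its change in bond order at the transition state of the methylsulfonyl member, and C5-C7 stands at 26% of its change in bond order. Over the whole set, the transition state is early in all ten members.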